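The ethyl member: `CC[C:7]1=[CH:4][S:8][C:6](C)(C)[CH:1]=[CH:2]1>>CC/[C:7]([CH:4]=[S:8])=[CH:2]/[CH:1]=[C:6](C)C`

The acetyl member: `CC(=O)[C:7]1=[CH:4][S:8][C:6](C)(C)[CH:1]=[CH:2]1>>CC(=O)/[C:7]([CH:4]=[S:8])=[CH:2]/[CH:1]=[C:6](C)C`

One class holds both reactions shown: taken from left to right as drawn, either one is a six-electron ring opening of a 2H-thiopyran, in which the bond from sulfur to the saturated ring carbon breaks, to an open-chain thiocarbonyl compound with a cis middle double bond.

Same in both reactions: the atoms S8, C4, C7, C2, C1 and C6, and the two methyl groups on C6. On the left-hand side those six atoms make a six-membered ring, with S8 bonded to both C4 and C6. On the right-hand side they make an open chain, with S8 at one end and C6 at the other.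

S8-C6 breaks, and no pair of these atoms is newly bonded on the right. S8-C4, C6-C1 and C2-C7 each rise to a double bond. C1-C2 and C7-C4 each drop to a single bond.

The one group that changes is the substituent on C7: ethyl in the ethyl member, acetyl in the acetyl member. It sits on C7 on both sides, directly on an atom whose bonds change. C2-C7 and C7-C4 both end at that atom. On the left, C7 is a ring atom between C4 and C2, two bonds from S8 and three from C6. On the right, C7 is an inner chain atom between those same two neighbours.

Two reaction energies within 1.0 kcal/mol of each other are too close to call; otherwise the more negative one is named as the lower; reactants and products keep the structures optimised at B3LYP-D3(BJ)/def2-SVP, at whichever level their energy is computed; both reaction energies are defined alike: the difference between the reactant and the product, each at its lowest located minimum, with the left-hand side subtracted; the four reaction energies are electronic energies, computed for the gas phase.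

At B3LYP-D3(BJ)/def2-SVP, 10.5 kcal/mol is computed as the reaction energy of the ethyl member, 15.8 kcal/mol as that of the acetyl member: the ethyl member is lower in reaction energy by 5.3 kcal/mol.

Taken at B3LYP-D3(BJ)/def2-TZVP, the reaction energy is 10.3 kcal/mol in the ethyl member's case and 16.2 kcal/mol in the acetyl member's, so that the ethyl member lies 5.9 kcal/mol lower.

Subtracting the ethyl member's reaction energy from the acetyl member's gives the energy of a formal exchange: the acetyl member's reaction forwards, the ethyl member's backwards.

The shifts from B3LYP-D3(BJ)/def2-SVP to B3LYP-D3(BJ)/def2-TZVP are -0.2 kcal/mol (the ethyl member) and +0.4 kcal/mol (the acetyl member); the difference was +5.3 kcal/mol and becomes +5.9 kcal/mol: a change of 0.6 kcal/mol.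

Within the class (263 counted pairs from 242 reactions), a reaction energy shifts by 0.6 kcal/mol in the median, a difference by 0.4 kcal/mol (sizes only); eight in ten differences change by 0.7 kcal/mol at most; ranking is possible at B3LYP-D3(BJ)/def2-SVP for 222 pairs: at B3LYP-D3(BJ)/def2-TZVP the ranking comes out the same in 216, opposite in none, too close to call in 6; this pair is part of that count.

Looking ahead to the next pair of this class, estimate the difference at B3LYP-D3(BJ)/def2-TZVP by the one at B3LYP-D3(BJ)/def2-SVP; eight times out of ten the two lie within 0.7 kcal/mol; of the 222 ranked pairs the ranking survives in 216; one reaction energy alone shifts by 0.6 kcal/mol in the median, more than the 0.4 kcal/mol of a difference but short of double; the accuracy of either level is not what these counts test.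

For this pair the rule is off by 0.6 kcal/mol, a miss within the 0.7 kcal/mol that covers eight pairs in ten; the ranking is the same both times: the ethyl member lies lower at B3LYP-D3(BJ)/def2-SVP and at B3LYP-D3(BJ)/def2-TZVP.

How often such an estimate holds was counted on some computed cases of the class; for further cases it may hold less often.

With the geometries unchanged, a better level, ωB97M-V/def2-TZVP, gives reaction energies of +17.5 kcal/mol for the ethyl member and +22.5 kcal/mol for the acetyl member.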